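What sits on and beside the reacting atoms of `CC(C)C[C:8]1=[C:6](Cl)[CH2:9][O:4][C:1](=O)[CH2:5]1`? C6 bears a chlorine atom and C8 an isobutyl group, and the ring's carbon-carbon double bond joins these two atoms. C5 and C9 are methylene carbons. C5 stands between C8 and the carbonyl carbon C1, while C9 stands between C6 and the ring oxygen O4. O4 is bonded to C1, so the ester group lies inside the ring. The ring as drawn has six atoms, five carbons and one oxygen.

What is the whole change as drawn? It is `CC(C)C[C:8]1=[C:6](Cl)[CH2:9][O:4][C:1](=O)[CH2:5]1>>CC(C)C[C:8]([C:6](Cl)=[CH2:9])=[CH2:5].O=[C:1]=[O:4]`. As drawn, from left to right, this step is a retro-hetero-Diels-Alder loss of carbon dioxide from a 3,6-dihydro-2-pyranone to a diene.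

Which bonds are lost? Two bonds break, C1-C5 and C9-O4, and both lie in the ring. C1 parts from the methylene carbon C5, and O4 parts from the methylene carbon C9. No bond forms between atoms that stand apart as drawn.

Which of the remaining bonds change their order? C5-C8 rises to a double bond. C6-C9 rises to a double bond. O4-C1 rises to a double bond. C8-C6 drops to a single bond.

What comes out? C1 leaves with O4 and the carbonyl oxygen as `O=C=O`. The diene `[CH2:9]=[C:6](Cl)[C:8](=[CH2:5])CC(C)C` is an open chain with two new carbon-carbon double bonds and methylene ends at C5 and C9. The chlorine atom stays on C6 and the isobutyl group on C8. No ring remains.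

The geometries come from B3LYP-D3(BJ)/def2-SVP; the barriers, electronic energies in the gas phase, count from the reactant at its lowest located minimum. 41.3 kcal/mol at B3LYP-D3(BJ)/def2-SVP, 46.2 kcal/mol at ωB97M-V/def2-TZVP: this step's barrier moves by +4.9 kcal/mol between the two. Eight of ten of the 476 steps of its class computed alike show a move between +4.9 kcal/mol and +7.3 kcal/mol, with a median of +5.8 kcal/mol: this step lies at the lower edge of that span. A next step of this class computed alike: its barrier at B3LYP-D3(BJ)/def2-SVP plus the class's median, give or take 1.5 kcal/mol, is what to expect at ωB97M-V/def2-TZVP: it held in eight of ten or more of these steps. Tried on this step: 47.1 kcal/mol expected, 46.2 kcal/mol found at ωB97M-V/def2-TZVP: off by 0.9 kcal/mol, inside the allowance.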